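Start with the groups on the reacting atoms. The reaction as drawn is `C[C-:9]([N+:3](c1ccncc1)=[CH2:4])/[CH:1]=[C:6](/C)[CH3:7]>>C/[C:9]([N:3](c1ccncc1)[CH3:4])=[CH:1]/[C:6](C)=[CH2:7]`. C9 carries the formal negative charge, and it bears a methyl group, the vinyl carbon C1 and the nitrogen N3. N3 carries the formal positive charge, a pyridine ring joined through the carbon opposite its ring nitrogen, and a double bond to the methylene carbon C4. At the other end of the vinyl group, C6 holds two methyl groups, and one of them, C7, carries the hydrogen H7. The product carries no formal charges.

The step drawn here, read from left to right, is a [1,6] shift of hydrogen from a methyl group, cis to the dipole on the far carbon of the vinyl group, to the methylene end of a vinyl azomethine ylide, giving an N-methyl-1-aminodiene.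

So the C4-H7 bond forms and the C7-H7 bond breaks. In the same step, C7-C6 rises to a double bond, C1-C9 rises to a double bond, C6-C1 drops to a single bond and N3-C4 drops to a single bond.

How high is the climb to the saddle point? Does that answer stay put when the kind of energy changes, or when the level changes? And where does the step end?

Unless the sentence names something else, read every energy as electronic energy at ωB97M-V/def2-TZVP on geometries from B3LYP-D3(BJ)/def2-SVP in the gas phase and every barrier as measured from the reactant at its lowest located minimum. For this hydrogen shift the calculation gives a 7.8 kcal/mol barrier in electronic energy above the reactant at its lowest located minimum at ωB97M-V/def2-TZVP//B3LYP-D3(BJ)/def2-SVP in the gas phase.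

Zero-point energy is the vibrational energy that a molecule keeps even at absolute zero. With that term included, the saddle point stands at a 6.1 kcal/mol barrier in electronic energy with zero-point energy above the reactant at its lowest located minimum at ωB97M-V/def2-TZVP//B3LYP-D3(BJ)/def2-SVP in the gas phase. Going from electronic energy to electronic energy with zero-point energy at B3LYP-D3(BJ)/def2-SVP in the gas phase lowers the barrier, counted from the reactant at its lowest located minimum, by 1.7 kcal/mol.

Enthalpy is next, with a 5.4 kcal/mol barrier in enthalpy above the reactant at its lowest located minimum at ωB97M-V/def2-TZVP//B3LYP-D3(BJ)/def2-SVP in the gas phase. Going from electronic energy to enthalpy at B3LYP-D3(BJ)/def2-SVP in the gas phase lowers the barrier, counted from the reactant at its lowest located minimum, by 2.4 kcal/mol.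

Free energy comes after that, and here the step shows a 7.1 kcal/mol barrier in free energy (harmonic, 1 atm) above the reactant at its lowest located minimum at ωB97M-V/def2-TZVP//B3LYP-D3(BJ)/def2-SVP in the gas phase. Going from electronic energy to free energy (harmonic, 1 atm) at B3LYP-D3(BJ)/def2-SVP in the gas phase moves the barrier, counted from the reactant at its lowest located minimum, by 0.7 kcal/mol: the two values count as about the same.

Treating the low modes separately gives a 6.7 kcal/mol barrier in free energy (low modes after Grimme, 1 atm) above the reactant at its lowest located minimum at ωB97M-V/def2-TZVP//B3LYP-D3(BJ)/def2-SVP in the gas phase. Going from electronic energy to free energy (low modes after Grimme, 1 atm) at B3LYP-D3(BJ)/def2-SVP in the gas phase lowers the barrier, counted from the reactant at its lowest located minimum, by 1.1 kcal/mol.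

The standard state is the remaining choice, and the two entries for it are a 7.1 kcal/mol barrier in free energy (harmonic, 1 M) above the reactant at its lowest located minimum at ωB97M-V/def2-TZVP//B3LYP-D3(BJ)/def2-SVP in the gas phase and a 6.7 kcal/mol barrier in free energy (low modes after Grimme, 1 M) above the reactant at its lowest located minimum at ωB97M-V/def2-TZVP//B3LYP-D3(BJ)/def2-SVP in the gas phase.

Now keep the geometries and change the level. On the geometries optimised at B3LYP-D3(BJ)/def2-SVP, the saddle point's and those of the minima on both sides, the barrier in electronic energy above the reactant at its lowest located minimum in the gas phase comes to 4.9 kcal/mol at B3LYP-D3(BJ)/def2-SVP, 6.0 kcal/mol at B3LYP/6-31G(d), 5.6 kcal/mol at PBE0-D3(BJ)/def2-TZVP, 6.5 kcal/mol at ωB97X-D/6-311+G(d,p) and 7.8 kcal/mol at ωB97M-V/def2-TZVP.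

Each level can also be set beside the one that made the geometries. For the first comparison, from B3LYP-D3(BJ)/def2-SVP to B3LYP/6-31G(d)//B3LYP-D3(BJ)/def2-SVP the barrier, counted from the reactant at its lowest located minimum, rises by 1.1 kcal/mol; both barriers are in electronic energy in the gas phase. For the second, from B3LYP-D3(BJ)/def2-SVP to PBE0-D3(BJ)/def2-TZVP//B3LYP-D3(BJ)/def2-SVP the barrier, counted from the reactant at its lowest located minimum, moves by 0.7 kcal/mol: the two values count as about the same; both barriers are in electronic energy in the gas phase. For the third, from B3LYP-D3(BJ)/def2-SVP to ωB97X-D/6-311+G(d,p)//B3LYP-D3(BJ)/def2-SVP the barrier, counted from the reactant at its lowest located minimum, rises by 1.6 kcal/mol; both barriers are in electronic energy in the gas phase.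

That leaves where the step leads. The step arrives at a -36.5 kcal/mol reaction energy in electronic energy between the minima at the two ends of the path at ωB97M-V/def2-TZVP//B3LYP-D3(BJ)/def2-SVP in the gas phase. It also arrives at a -31.0 kcal/mol reaction energy in electronic energy between the minima at the two ends of the path at B3LYP-D3(BJ)/def2-SVP in the gas phase.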